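The bonds to be made and broken are read from the labelled reaction `C[N-:8][N+:2]#[C:1]c1ccc([N+](=O)[O-])cc1.Br[C:9]#[CH:6]>>C[n:8]1[n:2][c:1](-c2ccc([N+](=O)[O-])cc2)[c:9](Br)[cH:6]1`. The step drawn here, read from left to right, is a 1,3-dipolar cycloaddition of a nitrile imine to an alkyne. The left side holds two molecules. The nitrile imine `C[N-:8][N+:2]#[C:1]c1ccc([N+](=O)[O-])cc1` has a chain of three reacting-site atoms, N8, N2 and C1, with a formal negative charge on N8, a formal positive charge on N2, and a triple bond between N2 and C1. A methyl group sits on N8, and C1 carries a phenyl ring with a nitro group in the para position. The second molecule, `[CH:6]#[C:9]Br`, is bromoacetylene, whose triple bond joins C9 and C6; bromine sits on C9 and hydrogen on C6. The right side holds one neutral molecule, `C[n:8]1[cH:6][c:9](Br)[c:1](-c2ccc([N+](=O)[O-])cc2)[n:2]1`, a pyrazole: a five-membered ring with two adjacent nitrogen atoms. Two bonds form. The new bond C1-C9 joins the nitrophenyl-bearing carbon to the bromine-bearing alkyne carbon, and the new bond N8-C6 joins the methyl-bearing nitrogen to the hydrogen-bearing alkyne carbon. No pair of bonded atoms comes apart and no atom leaves. C1-N2 and C9-C6, each triple on the left, are ring bonds on the right and no longer triple. The formal charges on N8 and N2 are absent from the drawn product. Energies, geometries and harmonic frequencies alike come from B3LYP-D3(BJ)/def2-SVP, gas phase; for both reaction energies the reactant side's energy is taken off the product side's: a difference between the separate, relaxed molecules of the two sides; the class is one in which two molecules become one; free energies are for ideal gases at 298.15 K, each species at 1 atm. For this step the calculation gives a reaction energy of -116.9 kcal/mol in electronic energy and of -98.0 kcal/mol in free energy: its correction is +18.9 kcal/mol. By itself the entropy term is +14.7 kcal/mol: of two molecules' translation and rotation only one molecule's is left in the product; beside the entropy term stands +4.2 kcal/mol of zero-point energy and thermal enthalpy. Leaving the class aside and counting all 22,021 computed steps in which two molecules become one, none larger than 28 non-hydrogen atoms, around a median of +18.1 kcal/mol, four in five of the corrections lie from +16.1 kcal/mol to +19.7 kcal/mol; so a step of no known class is estimated by its electronic reaction energy plus 18.1 kcal/mol, with 2.0 kcal/mol as the margin. That margin comes from the classes counted, most of them cycloadditions, and does not hold for every class: many steps that join two molecules add only about 15 kcal/mol. In this class by itself 384 steps are counted: a median correction of +20.0 kcal/mol, with four in five from +18.5 kcal/mol to +21.5 kcal/mol; the step told here stands inside that range. With the class known, add 20.0 kcal/mol to a further step's electronic reaction energy to get the one in free energy, with a margin of 1.5 kcal/mol, as far as that range reaches from the median; such a margin covers the correction alone and says nothing of how accurate either reaction energy is. On this step, by the count of molecules alone, -116.9 kcal/mol plus 18.1 kcal/mol gives -98.8 kcal/mol, 0.8 kcal/mol from the computed -98.0 kcal/mol: inside the count's margin of 2.0 kcal/mol. The class's rule, worked likewise: -116.9 kcal/mol plus 20.0 kcal/mol gives -96.9 kcal/mol, 1.1 kcal/mol from the computed -98.0 kcal/mol, inside the class's margin of 1.5 kcal/mol; of the two the rule by the count of molecules lands nearer.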